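I start with what is drawn. One partner is `C[CH:3]([NH2:1])[OH:9]`. Its carbon C3 carries a methyl group, a hydrogen, the hydroxyl group with O9 and H9, and the amino group with N1. The other partner is `[NH:7]=[O:8]`, only two heavy atoms, N7 and O8, joined by a double bond, with one hydrogen on N7. The products are `CC=O` and `NON`.

Now I list the bonds. N7-H9 forms. N1-O8 forms. O9-H9 breaks. C3-N1 breaks. C3-O9 rises to a double bond. N7-O8 drops to a single bond. I count the reacting atoms round: C3, O9, H9, N7, O8, N1. That is a ring of six atoms.

What would one expect from this alone? The forecaster reasoned that the amino nitrogen is a poor leaving group until it is tied to O8. It reasoned that the heavy-atom bond would therefore have to open the sequence. The forecaster thought the proton hop would trail, since N7 should take up negative charge from the attack and make the transfer easy. The forecaster pictured a path in two stages through one saddle: attack, then the proton hop and the end of the carbon-nitrogen cleavage. The forecaster judged the product chain to be a high-energy species, so the transition state should sit late. For the height, the forecaster argued that the attack would go against the natural polarity of the nitroso group and that a strong bond would have to break, so the climb was expected to be costly.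

I fix my conventions before walking the path. For bonding, by bond order is meant the Wiberg bond order in the IAO basis, by charge the IAO charge. For energies, energies are given in electronic energy at B3LYP-D3(BJ)/def2-SVP in the gas phase, unless something else is named, and a barrier is counted from the complex of the two partners.

I look at the proton between O9 and N7, and at the gap between N1 and O8. The calculation gives this much: 24% into the stretch of the path in which the bonds change, the electronic energy at B3LYP-D3(BJ)/def2-SVP in the gas phase stands at 38.5 kcal/mol above the complex of the two partners; N7-H9 is 1.31 Å long (bond order 0.41), N1-O8 is 1.87 Å long (0.40), O9-H9 is 1.19 Å long (0.49), C3-N1 is 1.53 Å long (0.89).

Where is the top? By the calculation, the transition state lies at 35% of the stretch of the path in which the bonds change. On its position: the blind forecast that the transition state would be late does not hold: judged by how far the bond changes have come, the transition state is central.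

Next I ask in what sequence the bonds go. For the proton, along the path N7-H9 and O9-H9 change together. For the carbon-nitrogen bond, along the path C3-N1 lags behind N1-O8, and C3-N1 reaches half of its change at 51% of the stretch of the path in which the bonds change. On the sequence: the blind forecast that N1-O8 would change before O9-H9 along the path does not hold: along the path O9-H9 and N1-O8 change together. On the shape of the path: the forecast that the path would run in two stages does not hold: the path has a single stage.

Now I go to the product end and look at what remains between C3 and N1. There the calculation shows that 99% into the stretch of the path in which the bonds change, the electronic energy at B3LYP-D3(BJ)/def2-SVP in the gas phase stands at 24.3 kcal/mol above the complex of the two partners; N7-H9 is 1.03 Å long (bond order 0.86), N1-O8 is 1.46 Å long (0.95), O9-H9 is 1.92 Å long (0.05), C3-N1 is 2.49 Å long (0.08).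

The height is left. The calculation gives a barrier of 45.1 kcal/mol in electronic energy above the complex of the two partners at B3LYP-D3(BJ)/def2-SVP in the gas phase. Beside it stands a barrier of 53.7 kcal/mol in electronic energy above the complex of the two partners at ωB97M-V/def2-TZVP//B3LYP-D3(BJ)/def2-SVP in the gas phase. On the height: the blind forecast of 38.0 kcal/mol for the barrier in electronic energy above the complex of the two partners at B3LYP-D3(BJ)/def2-SVP in the gas phase came out 7.1 kcal/mol too low.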